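`CC(C)(C)[N+:1](=[CH2:6])[O-:5].CO[CH:8]=[CH2:7]`

Let us put up the two bonds that have to be made, C6-C7 and O5-C8, in the reaction `CC(C)(C)[N+:1](=[CH2:6])[O-:5].CO[CH:8]=[CH2:7]>>CO[C@@H:8]1[O:5][N:1](C(C)(C)C)[CH2:6][CH2:7]1`. The step drawn here, read from left to right, is a 1,3-dipolar cycloaddition of a nitrone to an alkene. We read the left partner first. N1 carries the tert-butyl group and the positive formal charge, it is drawn double to the methylene carbon C6, and it is drawn single to O5, which carries the negative formal charge. In the right partner, C7 is the methylene end of the double bond and C8 is the other end, and C8 also carries the methoxy group through its oxygen. Nothing is drawn as breaking outright. On the way to the right-hand side, C6-N1 drops to a single bond, and C7-C8 drops to a single bond. With both new bonds in place, O5, N1, C6, C7 and C8 close into a five-membered ring, the methoxy group stays on C8, the tert-butyl group stays on N1, and both formal charges are gone from the drawing. C6 ends up bonded to N1 and C7, and O5 to N1 and C8.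

The path we follow here is the endo one, with the methoxy group as the reference group. The path has a single stage. Two conventions go on the board next. Unless something else is named, an energy here is an electronic energy at B3LYP-D3(BJ)/def2-SVP in the gas phase and a barrier is counted from the complex of the two partners. Bond orders are Wiberg bond orders in the IAO basis.

Now we walk along that path from the left-hand end. We look at C6-C7 and O5-C8 on the climb. The point at 26% of the stretch of the path in which the bonds change has an electronic energy at B3LYP-D3(BJ)/def2-SVP in the gas phase of 9.9 kcal/mol above the complex of the two partners, with 2.40 Å for C6-C7 (bond order 0.18), 2.40 Å for O5-C8 (0.13).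

Where on the way does the transition state lie? The transition state is reached at 45% of the stretch of the path in which the bonds change. How high does it stand? The calculation gives a 13.3 kcal/mol barrier in electronic energy above the complex of the two partners at B3LYP-D3(BJ)/def2-SVP in the gas phase. Right beside it stands an 18.0 kcal/mol barrier in electronic energy above the complex of the two partners at ωB97M-V/def2-TZVP//B3LYP-D3(BJ)/def2-SVP in the gas phase. How far have the two forming bonds come there? At the transition state the two forming bonds stand, on average, at 37% of their change in bond order; under 40% counts as early and over 60% as late, so it is early; the per cent of the stretch measures something else, the place on the way.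

We look once more at C6-C7 and O5-C8, now on the descent. The point at 99% of the stretch of the path in which the bonds change has an electronic energy at B3LYP-D3(BJ)/def2-SVP in the gas phase of 22.1 kcal/mol below the complex of the two partners, with 1.56 Å for C6-C7 (bond order 0.98), 1.55 Å for O5-C8 (0.86). From the point at 99% of that stretch the energy has 4.7 kcal/mol yet to fall to the minimum at the product end of the path. The step comes with a reaction energy that comes to -26.8 kcal/mol in electronic energy between the minima at the two ends of the path at B3LYP-D3(BJ)/def2-SVP in the gas phase.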